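The question asks which bonds change in the step `CC(C)O[C@@H:8]1[CH2:6][CH:5]=[N:3]1>>CC(C)O/[CH:8]=[N:3]/[CH:5]=[CH2:6]` and how high its barrier is.

In the reactant, C8 carries the isopropoxy group through its oxygen, along with one hydrogen, and it is the one stereocentre drawn. Its two ring neighbours are N3 and the methylene carbon C6. C5 bears one hydrogen, stands between C6 and N3, and has the double bond to N3. N3 carries no hydrogen. Counting the atoms of the ring gives three carbons and one nitrogen, a four-membered ring with one double bond. No formal charge is drawn on either side of the arrow.

The product is an open chain that runs C8, N3, C5, C6. C8 still bears the isopropoxy group and its hydrogen. C5 and C6 make up a vinyl group on N3, with C6 as the methylene end. The product has two double bonds and no stereocentre.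

Setting the two drawings side by side gives the changes. C6-C8 breaks, and the ring opens with it. C6-C5 rises to a double bond. N3-C8 rises to a double bond. C5-N3 drops to a single bond. N3 stays joined to both C5 and C8, and C5 stays joined to C6, so no bond forms between atoms that were apart. The hydrogens stay where they are drawn: two on C6, one on C5 and one on C8. The isopropoxy group is the same on both sides.

The height of the barrier comes from the calculation.

No structure was relaxed in a solvent: each number there rests on single points at the gas-phase geometries and is set against the gas phase; energies are electronic, at B3LYP-D3(BJ)/def2-SVP, the barrier counted from the minimum at the reactant end of the path; 0.5 kcal/mol or less counts as about the same. The calculation gives this ring opening a barrier of 19.4 kcal/mol in the gas phase. In acetonitrile the conductor-like model raises the barrier by 1.1 kcal/mol and SMD raises it by 1.7 kcal/mol. In toluene the conductor-like model raises the barrier by 0.5 kcal/mol and SMD raises it by 1.0 kcal/mol: the first counts as about the same as in the gas phase. Of the two solvents in the conductor-like model, acetonitrile gives the higher barrier, by 0.6 kcal/mol. The charges are IAO charges. The labelled atoms are, as drawn, the ring carbon C8 with the isopropoxy group, the methylene carbon C6, the ring carbon C5 and the ring nitrogen N3, and the bonds that change at them are C6-C8, C6-C5, N3-C8 and C5-N3. The labelled atoms bear 0.13 e more charge, whatever its sign, at the transition state than at the reactant end of the path. Of every 100 steps computed alike whose labelled atoms bear over 0.10 e more charge, signs aside, at the transition state, acetonitrile in the conductor-like model lowers the barrier in 64, leaves it about the same in 20 and raises it in 16: this step is one of the 16 with the higher barrier; in SMD acetonitrile raises this step's barrier.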